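How high is the barrier for this step on palladium? Here is the step, as drawn: `[Pd:3]([Cl:5])([C@@H:2]([CH2:6]c1c2CN(C(=O)Nc2ccc1)CC(=O)NO)C(=O)OC)<-[P:1](C1CCCCC1)(C1CCCCC1)c1ccccc1-c1c(cccc1OC)OC>>[PdH:3]<-1(<-[P:1](C2CCCCC2)(c2c(cccc2)-c2c(cccc2OC)OC)C2CCCCC2)([Cl:5])<-[CH:2](=[CH:6]1c1c2CN(C(Nc2ccc1)=O)CC(NO)=O)C(OC)=O`

An arrow in the drawing marks a ligand atom that lends electrons to the metal, and arrows from neighbouring carbons stand together for one side-on hold. What happens here is the loss of a beta hydrogen from a palladium alkyl to the metal. In the drawing Pd3-H6 forms while C6-H6 breaks; C6 joins Pd3 as part of the bound alkene. A neural network potential named OrbMol v2 yielded the energies and geometries. The ligands of Pd3 at the start include a dimethoxybiphenylyl dicyclohexylphosphine and chloride. The third group on Pd3 is the alkyl carbon C2, which also carries a hydrogen and a methyl ester. Its neighbour C6 carries H6, a second hydrogen and an aryl group. For us, that aryl group is the part worth reading: a benzene ring fused to a six-membered cyclic urea, whose nitrogen away from the benzene ring carries a methylene and then a hydroxamic acid. That side chain has no bond to the metal in either drawing, and it stays out of the bond changes.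

The drawing leaves some matters open. Does anything hold H6 before the step begins? The drawing leaves it out, but at the start H6 and C6 are already held by Pd3, an agostic contact. What stands opposite what on Pd3? At the start C2 stands across Pd3 from P1, at the end the former H6 from Cl5, and no rearranged form was examined. How do the ester and the aryl group lie on the new alkene? At the end the two groups on the bound alkene stand on one side of the double bond.

Now for the shape at the three points, following H6 first. C6-H6 moves from 1.23 Å in the reactant form to 1.65 Å in the transition state. At the saddle point Pd3-H6 is 1.55 Å, in the product form 1.52 Å. Then comes the carbon frame. Pd3-C6 runs from 2.26 Å in the reactant form to 2.23 Å at the saddle point. Pd3-C2 runs from 2.05 Å in the reactant form to 2.15 Å at the transition state and to 2.24 Å in the product form. C2-C6 passes from 1.48 Å through 1.41 Å at the transition state to 1.37 Å. The two spectators on the metal move as well. Pd3-P1 reads 2.30 Å at the saddle point, against 2.35 Å in the reactant form and 2.27 Å in the product form. At the saddle point Pd3-Cl5 is 2.37 Å; it is 2.32 Å in the reactant form and 2.41 Å in the product form.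

That leaves the energies, and first a word on where they come from. OrbMol v2 aims to copy ωB97M-V/def2-TZVPD; a small network trained at that level on similar steps corrected the electronic energies. Zero-point energy is not part of the electronic energies, and a hydrogen moves in this step. Energies are gas-phase electronic energy, counted from the starting minimum. The path from the start runs over a saddle point 2.3 kcal/mol above the start. The barrier rests on one starting conformer. The end lies at 0.1 kcal/mol against the start, which counts as level. One barrier of the step, forward or back, is near the error of the method.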